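I read a drawing like this one for what sits where, so here it is: `CS[C:3](=[S:2])[O:8][C@@H:9](C(C)(C)C)[CH3:5]>>CS[C:3]([SH:2])=[O:8].CC(C)(C)[CH:9]=[CH2:5]`. The starting material, `CS[C:3](=[S:2])[O:8][C@H:9]([CH3:5])C(C)(C)C`, is a xanthate ester, and none of its atoms carries a formal charge. C3 is the central carbon of the ester group. It bears three things: sulfur S2 on a double bond, a methylthio group, and oxygen O8. O8 is bonded to C9, a stereocentre with three further groups on it: one hydrogen, a tert-butyl group and C5. C5 is a plain methyl carbon, and H5 is one of its three hydrogens. The quaternary carbon of the tert-butyl group holds no hydrogen, so C5 is the one neighbour of C9 with a hydrogen on it.

The right side of the drawing has two molecules. One is `CS[C:3](=[O:8])[SH:2]`, where C3 still bears the methylthio group, now with O8 on a double bond and a sulfur S2 that carries H5. The other is the alkene `[CH2:5]=[CH:9]C(C)(C)C`, with the tert-butyl group on C9 and C5 as its methylene end.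

As drawn, from left to right, this step is a Chugaev elimination.

Now the account of the bonds, atom by atom. S2 takes H5 from C5, so H5-S2 forms and H5-C5 breaks. C9-O8 breaks in the same step, and this parts the one molecule into two. C5-C9 rises to a double bond. O8-C3 rises to a double bond as well, and C3-S2 drops to a single bond. The methylthio group and the tert-butyl group come through untouched, each bonded to the same carbon on both sides of the drawing. C5 keeps two of its hydrogens and C9 keeps its one. C9 is a stereocentre on the left and an alkene carbon on the right, so the stereocentre is gone in the product. At the saddle point the reacting atoms H5, S2, C3, O8, C9 and C5 form a ring of six atoms.

A bond's progress is the share made of its change in Wiberg bond order from end to end of the path; the energies, electronic, in the gas phase, at B3LYP-D3(BJ)/def2-SVP, count from the minimum at the reactant end of the path. This step's barrier is 28.1 kcal/mol and its reaction energy +5.1 kcal/mol. The saddle point has H5-S2 at 1.84 Å (bond order 0.30), H5-C5 at 1.23 Å (bond order 0.61) and C9-O8 at 2.20 Å (bond order 0.23). 47%: so far, on the mean, the three forming and breaking bonds have come at the saddle point; over 61 steps of the class, computed alike, the median is 45%, and the middle eight tenths run from 40% to 51%: this step lies inside that span. These steps split at their median reaction energy, +3.3 kcal/mol: the half with the lower reaction energies has its saddle points at a median of 42%, the other half at 48%: in this class the bonds have come less far at the saddle points of the steps with the lower reaction energies; this step is of the half with the higher reaction energies. Three classes computed alike, in the order of their median reaction energies, each with that median and with the median of how far the bonds have come at its saddle points: a 1,3-dipolar cycloaddition of a nitrile imine to an alkyne, 151 steps: -107.7 kcal/mol, 15%; a transfer of two hydrogens from an amine borane to a carbonyl group, 148 steps: -16.1 kcal/mol, 38%; this step's class, 61 steps: +3.3 kcal/mol, 45%. Within 6 points of the median of this step's class: there lie eight of ten or more of its steps, and so much a next step of the class has to allow for; less far the lower that next step's reaction energy.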